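What sits on the reacting atoms as drawn? The nitrile `C[C:7]#[N:2]` has a methyl group on C7, and C7 is triple-bonded to N2. The second reactant, `[H]/N=[C:5](/N)[N:6](C)C`, has three nitrogens on C5: an imine nitrogen bearing hydrogen, an amino group and N6, which carries two methyl groups.

What has to be known next is which atom bonds to which, and the structures allow two answers. Channel 2 is drawn as `C[C:7]#[N:2].[H]/N=[C:5](/N)[N:6](C)C>>[H]/N=[C:5](N)\[N:2]=[C:7](\C)[N:6](C)C`. Here N6-C7 forms and C5-N2 forms, while N6-C5 breaks. In this product the dimethylamino group sits on C7. Channel 1 is drawn as `C[C:7]#[N:2].[H]/N=[C:5](/N)[N:6](C)C>>[H]/N=[C:5](N)\[C:7](C)=[N:2]/[N:6](C)C`. Here C5-C7 forms and N6-N2 forms, while N6-C5 breaks. In this product the dimethylamino group sits on N2. In both channels C7-N2 drops to a double bond. In both, the reacting atoms form a ring of four atoms at the transition state.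

What could be expected before any calculation? The forecaster reasoned that polarity would decide which nitrile atom would receive which partner. It reasoned that C7 and C5 would be the electron-poor centres and that N2 and N6 would be the lone-pair donors. The forecaster expected that channel 2 would pair each donor with an acceptor, so that charge would flow in one consistent direction around the cycle. The forecaster expected that channel 1 would pair donor with donor and acceptor with acceptor. It reasoned that the lone pairs on N6 and N2 would repel and that the new nitrogen-nitrogen bond would be weak. The forecaster expected that channel 2 would have the lower barrier, and it judged that the margin would be large.

What follows is electronic energy at B3LYP-D3/TZVP in the gas phase wherever nothing else is named, with each barrier counted from the separate reactants, each as the data set optimised it on its own. The energies are the RGD1 data set's own, at B3LYP-D3/TZVP; the set assigned each saddle point to its reaction with a trained classifier and reports no path followed from any of them at a DFT level; bond orders and charges are ours, at B3LYP-D3(BJ)/def2-SVP on the data set's geometries. On the two barriers: the blind forecast that channel 2 would have the lower barrier holds: the barrier in electronic energy at B3LYP-D3/TZVP in the gas phase (above the separate reactants, each as the data set optimised it on its own) on channel 1, 83.8 kcal/mol, is higher than that on channel 2, 56.2 kcal/mol. The blind forecast of 15.0 kcal/mol for the gap by which channel 2 would lie below the other, both barriers taken in electronic energy at B3LYP-D3/TZVP in the gas phase (above the separate reactants, each as the data set optimised it on its own), came out 12.6 kcal/mol too small.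

What separates the two saddle points in energy? Channel 2 has the lower barrier of the two channels told here: the barrier in electronic energy at B3LYP-D3/TZVP in the gas phase (above the separate reactants, each as the data set optimised it on its own) of channel 2 lies 27.6 kcal/mol below that of channel 1. And the two products? The reaction energy in electronic energy at B3LYP-D3/TZVP in the gas phase (between the molecules of the two sides, each as the data set optimised it on its own) on channel 2, -7.6 kcal/mol, is lower than that on channel 1, 17.3 kcal/mol.

Do the structures at the saddle points differ as well? Before that can be asked, two terms need fixing: by bond order is meant the Wiberg bond order in the IAO basis, by charge the IAO charge, at B3LYP-D3(BJ)/def2-SVP on the data set's geometries. Where does each saddle point lie between its two sides? The transition state is central in both channels. How do the new bonds of channel 2 compare? N6-C7 is further along than C5-N2 at the transition state of channel 2. Channel 1 needs two comparisons, both about C5-C7: C5-C7 is further along than N6-N2 at the transition state of channel 1, and at the transition state of channel 1, N6-C5 is less advanced than C5-C7. Do the forming and breaking bonds stand at the same share in the two channels? The mean share of their change in bond order that the three forming and breaking bonds have made at the transition state of channel 2, 45%, is smaller than that at the transition state of channel 1, 52%. How evenly is the change shared among the bonds of each channel? The synchronicity at the transition state of channel 1, 0.83, and that at the transition state of channel 2, 0.78, are about the same.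

What remains to be asked is where the charge sits on the four reacting atoms. Channel 2 shows a charge of 0.36 e on C5 at the transition state of channel 2 and a charge of -0.46 e on N2. Beside them stand a charge of 0.17 e on C7 and a charge of -0.06 e on N6. Channel 1 shows a charge of 0.32 e on C5 at the transition state of channel 1 and a charge of -0.21 e on N2. Beside them stand a charge of 0.11 e on C7 and a charge of -0.12 e on N6.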